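Which groups sit at the reacting atoms can be read off the reaction as drawn, `CC[CH2:3][C:9]1([N+:6](C)(C)[O-:8])CCC1>>CC[CH:3]=[C:9]1CCC1.C[N:6](C)[OH:8]`. The step drawn here, read from left to right, is a Cope elimination. The reactant `CC[CH2:3][C:9]1([N+:6](C)(C)[O-:8])CCC1` is one neutral molecule with formal charges on two adjacent atoms: N6 bears the positive charge and O8 the negative one. N6 carries two methyl groups beside O8, and its remaining bond runs to C9. C9 is a member of a four-membered carbon ring, bears no hydrogen and is bonded to N6 and C3 outside the ring. C3, next to C9, is a methylene carbon that bears an ethyl group and two hydrogens, one of them H3. Two drawn bonds break, C3-H3 and C9-N6, and H3-O8 forms. The products are `CC[CH:3]=[C:9]1CCC1`, in which C3-C9 rises to a double bond from the ring carbon and C3 now bears one hydrogen beside the ethyl group, and `C[N:6](C)[OH:8]`, in which N6 and O8 carry no formal charge. Measured from the reactant at its lowest located minimum, the two barriers share one level, B3LYP-D3(BJ)/def2-SVP in the gas phase, which also gave geometries and harmonic frequencies; in this class one molecule passes through the saddle point. No vibration is ever at rest; what all of them keep at absolute zero is the zero-point energy, and its change enters the barrier. In electronic energy the barrier is 22.5 kcal/mol, with zero-point energy 18.0 kcal/mol: this step's correction comes to -4.5 kcal/mol. With 86 of the class's steps counted the median correction is -4.3 kcal/mol; four in five range from -4.8 kcal/mol to -3.6 kcal/mol; the step told here lies inside that range. To estimate a further step of this class, take 4.3 kcal/mol off its electronic barrier and expect to be within 0.7 kcal/mol, as for at least four in five counted steps. Tried on this step: 22.5 kcal/mol with 4.3 kcal/mol taken off comes to 18.2 kcal/mol; the calculation gives 18.0 kcal/mol: 0.2 kcal/mol off, inside the margin. On the same geometries the more reliable ωB97M-V/def2-TZVP gives this step an electronic barrier of 32.1 kcal/mol.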